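`C[CH:4]=[C:6]=O.CO[CH:7]=[C:3]=O`

Two carbon-carbon bonds have to be made: C4-C3 forms and C6-C7 forms. Nothing is drawn as breaking outright; C4-C6 drops to a single bond and C7-C3 drops to a single bond. All of this happens among four carbon atoms, two from each molecule.

One molecule is methylketene, `C[CH:4]=[C:6]=O`. Its C4 carries a hydrogen and a methyl group and is doubly bonded to C6, and C6 is in turn doubly bonded to oxygen. The other molecule is methoxyketene, `CO[CH:7]=[C:3]=O`. Its C7 carries a hydrogen and a methoxy group, attached through the methoxy oxygen, and is doubly bonded to C3, and C3 is in turn doubly bonded to oxygen. So each molecule brings one carbon with a group on it and one carbonyl carbon with no group at all, and each new bond joins a carbon of the first sort to a carbon of the second sort.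

The product, `CO[C@@H:7]1[C:6](=O)[C@@H:4](C)[C:3]1=O`, is a single ring of four carbons with two ketone groups on opposite corners. It holds every atom of both molecules. Going round the ring from C7, the atoms run C6, C4, C3 and back to C7. C6 and C3 keep their oxygens and are the two ketone carbons. The methyl group stays on C4 and the methoxy group stays on C7, and each of those two carbons keeps its hydrogen. The two groups thus end up on opposite corners of the ring, with a ketone carbon on either side of each. C4 and C7 are both stereocentres in the product, which is drawn as one defined stereoisomer.

40 reactions that we have computed ourselves make up a card of this reaction's class: each, as drawn, a [2+2] cycloaddition of two ketenes to a cyclobutane-1,3-dione, each with a path that joins its two ends; all of them pair two ketenes with at most one group each. At ωB97M-V/def2-TZVP//B3LYP-D3(BJ)/def2-SVP in the gas phase, all energies are electronic; a barrier counts from the separated molecules. The card's median barrier is 16.1 kcal/mol, and eight of ten of its barriers lie between 8.6 kcal/mol and 20.6 kcal/mol. With each member left out in turn, the median of the others misses its barrier by 4.3 kcal/mol on the mean and comes within two kcal/mol for 25% of them. Left out in its turn, this reaction is given 16.5 kcal/mol. Its calculated barrier is 10.1 kcal/mol. Against the card's middle eight tenths this barrier lies inside the span. The estimate came out 6.4 kcal/mol too high, a miss larger than the card's mean error of 4.3 kcal/mol. At the saddle point, for C4-C3 eight of ten of the card's reactions have 1.70 Å to 1.91 Å, the card estimates 1.75 Å, and the calculation gives 1.91 Å; for C6-C7 eight of ten of the card's reactions have 2.57 Å to 2.84 Å, the card estimates 2.70 Å, and the calculation gives 2.84 Å. Judged by how far the bond changes have come, the transition state is early.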